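`CC[N+:1](=[CH2:9])[C-:8](C#N)[C:5](COC(C)=O)=[O:3]`

N1 is drawn with a formal plus and C8, directly bonded to it, with a formal minus. N1 also carries an ethyl group and is double-bonded to the methylene carbon C9. C8 carries a cyano group and is bonded to C5, the carbon of a carbonyl group whose oxygen is O3. The other substituent on C5 is a methylene group linked through oxygen to an acetyl group, so an ester group stands one carbon away from C5.

Drawn with its atom labels, the reaction is `CC[N+:1](=[CH2:9])[C-:8](C#N)[C:5](COC(C)=O)=[O:3]>>CC[N:1]1[CH2:9][O:3][C:5](COC(C)=O)=[C:8]1C#N`. The step drawn here, read from left to right, is a ring closure of an acyl azomethine ylide to a 4-oxazoline. Throughout, charges are IAO charges and bond orders are Wiberg bond orders in the IAO basis.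

The drawing has one new bond: C9-O3 forms, joining the methylene carbon to the carbonyl oxygen. In the chain C9, N1, C8, C5, O3, these two ends are the atoms that meet. The product contains a five-membered ring. Its members, in order, are N1, C9, O3, C5 and C8. N1 keeps its ethyl group, C8 its cyano group and C5 the side chain with the ester group. C5-O3 drops to a single bond, N1-C9 drops to a single bond and C8-C5 rises to a double bond. No bond is drawn as breaking, and the product is drawn with no formal charges.

For the energies, unless something else is named, an energy here is an electronic energy at B3LYP-D3(BJ)/def2-SVP in the gas phase and a barrier is counted from the minimum at the reactant end of the path. Along the path the bonds change in one stage.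

Look at C9 and O3: at 50% of the stretch of the path in which the bonds change, the electronic energy at B3LYP-D3(BJ)/def2-SVP in the gas phase is 6.3 kcal/mol above the minimum at the reactant end of the path, with C9-O3 at 2.01 Å (bond order 0.38). Where does the transition state lie? The transition state lies at 51% of the stretch of the path in which the bonds change. How high is the barrier at that saddle point? The calculation finds a 6.3 kcal/mol barrier at B3LYP-D3(BJ)/def2-SVP in the gas phase, in electronic energy, above the minimum at the reactant end of the path. Beside it stands a 4.9 kcal/mol barrier at ωB97M-V/def2-TZVP//B3LYP-D3(BJ)/def2-SVP in the gas phase, in electronic energy, above the minimum at the reactant end of the path. How far has the bond change come at the transition state? Judged by how far the bond change has come at the transition state, 38% (under 40% early, over 60% late), the transition state is early; the per cent of the stretch says where it lies on the way, which is another measure.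

At what point of the stretch does C9-O3 reach the middle of its change? C9-O3 has made half of its change by 62% of the stretch of the path in which the bonds change. The atoms to look at next are again C9 and O3: at 75% of the stretch of the path in which the bonds change, the electronic energy at B3LYP-D3(BJ)/def2-SVP in the gas phase is 3.8 kcal/mol above the minimum at the reactant end of the path, with C9-O3 at 1.75 Å (bond order 0.63). The path goes on beyond the point at 75% of that stretch: the energy there is still 7.5 kcal/mol above the minimum at the product end of the path. The step comes out with a -3.7 kcal/mol reaction energy at B3LYP-D3(BJ)/def2-SVP in the gas phase, in electronic energy, between the minima at the two ends of the path.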